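`C[C:9](O)=[O:2].C=[N:8][CH:3](C)C`

I start with what is drawn. One partner is `C=[N:8][CH:3](C)C`: N8 carries a methylene end and the isopropyl carbon C3. The other partner has a carbonyl, C9 double-bonded to O2, with a methyl group on C9. In `C[C:9](=[O:2])O` C9 also bears a hydroxy group. In `C[CH:9]=[O:2]` C9 bears a hydrogen. That is the one change, and it stands directly on a reacting atom.

Now the bonds. N8-C9 forms. C3-O2 forms. C3-N8 breaks. C9-O2 drops to a single bond. The reacting atoms C3, N8, C9 and O2 form a ring of four atoms at the transition state.

What would the hydroxy group do? The forecaster reasoned that it would give a lone pair to the carbonyl. It reasoned that C9 would then be less electrophilic, and that adding nitrogen to C9 would cost more in the hydroxy member. It thought that O2 would be a better acceptor for C3, but that this would offset the loss only in part. The forecaster thought the hydroxy group would also take up more room than hydrogen in the ring. It argued that the proton of the hydroxy group would bind to N8 in the complex, and that this contact would have to be given up as N8 turned toward C9. The forecaster concluded that the hydrogen member would have the lower barrier, and it guessed a size for the gap.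

Energies are given in electronic energy at ωB97M-V/def2-TZVP//B3LYP-D3(BJ)/def2-SVP in the gas phase, unless something else is named, and a barrier is counted from the complex of the two partners. On the ranking of the pair, the blind forecast that the hydrogen member would have the lower barrier holds: the barrier in electronic energy above the complex of the two partners at ωB97M-V/def2-TZVP//B3LYP-D3(BJ)/def2-SVP in the gas phase for the hydrogen member, 68.7 kcal/mol, is lower than that for the hydroxy member, 78.7 kcal/mol. The blind forecast of 6.0 kcal/mol for the gap by which the hydrogen member would lie below the other, both barriers taken in electronic energy above the complex of the two partners at ωB97M-V/def2-TZVP//B3LYP-D3(BJ)/def2-SVP in the gas phase, came out 4.0 kcal/mol too small. In the calculation, the barrier in electronic energy above the complex of the two partners at ωB97M-V/def2-TZVP//B3LYP-D3(BJ)/def2-SVP in the gas phase of the hydroxy member lies 10.0 kcal/mol above that of the hydrogen member.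

I turn to the transition states. Charges are IAO charges and bond orders are Wiberg bond orders in the IAO basis, at B3LYP-D3(BJ)/def2-SVP. The transition state is late in both members. I begin with N8-C9, the bond on the carbon that carries the change. N8-C9 is further along than C3-N8 at the transition state of the hydroxy member. At the transition state of the hydrogen member, N8-C9 is further along than C3-N8. Next I set N8-C9 beside C3-O2. N8-C9 is further along than C3-O2 at the transition state of the hydroxy member, and N8-C9 is further along than C3-O2 at the transition state of the hydrogen member. Then C3-N8 beside C3-O2. At the transition state of the hydroxy member, C3-N8 is further along than C3-O2, and C3-N8 is further along than C3-O2 at the transition state of the hydrogen member.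

I put the two members side by side. The two members are about the same in the share of its change in bond order that N8-C9 has made, the share of its change in bond order that C3-O2 has made, the share of its change in bond order that C3-N8 has made, the charge on O2 and the charge on C3, all at the transition state. Now C9, the atom with the changed group. In the optimised structures, the charge on C9 at the transition state of the hydrogen member, 0.23 e, is more negative than that at the transition state of the hydroxy member, 0.50 e. The other end of the new bond is N8. The charge on N8 at the transition state of the hydroxy member, -0.20 e, is more negative than that at the transition state of the hydrogen member, -0.16 e.

Where does each step end? The reaction energy in electronic energy between the minima at the two ends of the path at ωB97M-V/def2-TZVP//B3LYP-D3(BJ)/def2-SVP in the gas phase for the hydroxy member, 12.0 kcal/mol, is higher than that for the hydrogen member, -2.9 kcal/mol.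

One more pair of barriers remains. The hydroxy member comes to a 75.9 kcal/mol barrier in electronic energy above the complex of the two partners at B3LYP-D3(BJ)/def2-SVP in the gas phase for the hydroxy member. The hydrogen member comes to a 65.0 kcal/mol barrier in electronic energy above the complex of the two partners at B3LYP-D3(BJ)/def2-SVP in the gas phase for the hydrogen member.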